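`C/[CH:8]=[CH:2]/[CH:6]=[O:9].CCO[CH:3]=[C:1](C)C`

Two bonds have to be made here, C8-C1 and O9-C3, and we put them on the board in the reaction as drawn: `C/[CH:8]=[CH:2]/[CH:6]=[O:9].CCO[CH:3]=[C:1](C)C>>CCO[C@H:3]1[O:9][CH:6]=[CH:2][C@@H:8](C)[C:1]1(C)C`. No pair of atoms comes apart in this drawing. C8-C2 drops to a single bond, C6-O9 drops to a single bond, C1-C3 drops to a single bond, and C2-C6 rises to a double bond. We can read the groups off as well: C8 carries one methyl group, C1 carries two, and C3 carries the ethoxy group. In the product C3 holds two oxygens, O9 and the ethoxy oxygen.

As drawn, from left to right, this step is a hetero-Diels-Alder reaction of a heterodiene with an alkene.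

The saddle point and the minima on both sides are optimised at B3LYP-D3(BJ)/def2-SVP, and every other level we use today is a single point on those structures. At the saddle point the reacting atoms form a ring of six atoms, and the calculation assigns it as endo, with ethoxy as the reference group. How high is the barrier at each of our levels? What does each level give for the step as a whole? And how far does each barrier lie from the one at the geometry's own level?

Unless something else is named, barriers are counted from the separated molecules and given in electronic energy, in the gas phase, at B3LYP-D3(BJ)/def2-SVP. We start with the level of the geometry, where the calculation gives a barrier of 14.8 kcal/mol at B3LYP-D3(BJ)/def2-SVP in the gas phase, in electronic energy, above the separated molecules. Keeping the basis set, we write down the next level on the board, with a barrier of 25.9 kcal/mol at B3LYP/def2-SVP//B3LYP-D3(BJ)/def2-SVP in the gas phase, in electronic energy, above the separated molecules. Now we turn to the second basis set. The single point on the same structures yields a barrier of 20.1 kcal/mol at B3LYP-D3(BJ)/def2-TZVP//B3LYP-D3(BJ)/def2-SVP in the gas phase, in electronic energy, above the separated molecules. Another functional on that basis set comes out with a barrier of 17.4 kcal/mol at PBE0-D3(BJ)/def2-TZVP//B3LYP-D3(BJ)/def2-SVP in the gas phase, in electronic energy, above the separated molecules. The final level on the board has a barrier of 20.5 kcal/mol at ωB97M-V/def2-TZVP//B3LYP-D3(BJ)/def2-SVP in the gas phase, in electronic energy, above the separated molecules.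

Now the step as a whole, from one side of the drawing to the other, with the same five levels in the same order. The level of the geometry has a reaction energy of -30.1 kcal/mol at B3LYP-D3(BJ)/def2-SVP in the gas phase, in electronic energy, between the separate, relaxed molecules of the two sides. Its neighbour on the same basis set has a reaction energy of -19.5 kcal/mol at B3LYP/def2-SVP//B3LYP-D3(BJ)/def2-SVP in the gas phase, in electronic energy, between the separate, relaxed molecules of the two sides. On the second basis set we write down a reaction energy of -21.6 kcal/mol at B3LYP-D3(BJ)/def2-TZVP//B3LYP-D3(BJ)/def2-SVP in the gas phase, in electronic energy, between the separate, relaxed molecules of the two sides. Next to it stands a reaction energy of -31.6 kcal/mol at PBE0-D3(BJ)/def2-TZVP//B3LYP-D3(BJ)/def2-SVP in the gas phase, in electronic energy, between the separate, relaxed molecules of the two sides. The final entry on the board is a reaction energy of -32.1 kcal/mol at ωB97M-V/def2-TZVP//B3LYP-D3(BJ)/def2-SVP in the gas phase, in electronic energy, between the separate, relaxed molecules of the two sides.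

We return to the barriers and set each one beside the barrier at the geometry's own level, in the same order. On the same basis set, going from B3LYP-D3(BJ)/def2-SVP to B3LYP/def2-SVP//B3LYP-D3(BJ)/def2-SVP, in electronic energy in the gas phase, raises the barrier, counted from the separated molecules, by 11.1 kcal/mol. Then, on the second basis set, going from B3LYP-D3(BJ)/def2-SVP to B3LYP-D3(BJ)/def2-TZVP//B3LYP-D3(BJ)/def2-SVP, in electronic energy in the gas phase, raises the barrier, counted from the separated molecules, by 5.3 kcal/mol. For the next entry, going from B3LYP-D3(BJ)/def2-SVP to PBE0-D3(BJ)/def2-TZVP//B3LYP-D3(BJ)/def2-SVP, in electronic energy in the gas phase, raises the barrier, counted from the separated molecules, by 2.6 kcal/mol. And for the final entry, going from B3LYP-D3(BJ)/def2-SVP to ωB97M-V/def2-TZVP//B3LYP-D3(BJ)/def2-SVP, in electronic energy in the gas phase, raises the barrier, counted from the separated molecules, by 5.7 kcal/mol.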